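`COC(OC)[C:7](=[C:6]=[O:4])[C:1](C)=[O:9].C[C:2]#[CH:8]`

A single group separates the two reactions: the methyl member carries a methyl group on C2 of the alkyne `C[C:2]#[CH:8]`, and the methoxy member carries a methoxy group on C2 of `CO[C:2]#[CH:8]`. Both alkynes meet the same partner, `COC(OC)[C:7](=[C:6]=[O:4])[C:1](C)=[O:9]`. In this molecule C7 joins C6, which carries O4, to C1, which carries O9, and the dimethoxymethyl group sits on C7. The methyl member runs as drawn: `COC(OC)[C:7](=[C:6]=[O:4])[C:1](C)=[O:9].C[C:2]#[CH:8]>>COC(OC)[c:7]1[c:6](=[O:4])[c:2](C)[cH:8][o:9][c:1]1C`.

Two bonds form, O9-C8 and C6-C2. The product `COC(OC)[c:7]1[c:1](C)[o:9][cH:8][c:2](C)[c:6]1=[O:4]` contains a six-membered ring, and `CO[c:2]1[cH:8][o:9][c:1](C)[c:7](C(OC)OC)[c:6]1=[O:4]` is the same ring with the methoxy group in place of the methyl group. The varied group therefore stands directly on an atom that gains a bond, and C8, the other alkyne carbon, is its neighbour. What does the exchange do to the barrier? What does it do to each new bond at the transition state, and to the energy of the step as a whole?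

Energies are given in electronic energy at ωB97M-V/def2-TZVP//B3LYP-D3(BJ)/def2-SVP in the gas phase, unless something else is named, and a barrier is counted from the separated molecules. In the calculation, going from the methyl member to the methoxy member raises the barrier in electronic energy above the separated molecules at ωB97M-V/def2-TZVP//B3LYP-D3(BJ)/def2-SVP in the gas phase by 1.7 kcal/mol, from 25.5 kcal/mol to 27.2 kcal/mol.

For the transition states, bond orders are Wiberg bond orders in the IAO basis, at B3LYP-D3(BJ)/def2-SVP. How long are the two new bonds there, C6-C2 on the carbon that bears the group and O9-C8 on its neighbour? The optimised structures have O9-C8 at 2.20 Å and C6-C2 at 2.07 Å at the transition state of the methyl member, beside O9-C8 at 2.15 Å and C6-C2 at 2.08 Å at the transition state of the methoxy member. Set side by side, the two members are about the same in the C6-C2 distance, the share of its change in bond order that O9-C8 has made and the share of its change in bond order that C6-C2 has made, all at the transition state. Turning to O9-C8, O9-C8 at the transition state of the methyl member, 2.20 Å, is longer than that bond at the transition state of the methoxy member, 2.15 Å.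

Which of the two new bonds has come further in the methyl member? At the transition state of the methyl member, O9-C8 is less advanced than C6-C2. And where on the path do these saddle points stand? The transition state is early in both members.

For the end of the step, the reaction energy in electronic energy between the separate, relaxed molecules of the two sides at ωB97M-V/def2-TZVP//B3LYP-D3(BJ)/def2-SVP in the gas phase for the methyl member, -57.5 kcal/mol, is higher than that for the methoxy member, -60.6 kcal/mol. Finally, the method used for the geometries has its own pair of barriers: the barrier in electronic energy above the separated molecules at B3LYP-D3(BJ)/def2-SVP in the gas phase for the methyl member, 17.9 kcal/mol, is lower than that for the methoxy member, 19.9 kcal/mol.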